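Two bonds are at stake in `C[S@:4](=[O:1])[CH2:7]/[CH:9]=[CH:2]/c1ccc(C(F)(F)F)cc1>>C[S:4][O:1][C@H:2](c1ccc(C(F)(F)F)cc1)[CH:9]=[CH2:7]`: C2-O1 forms and C7-S4 breaks. Start with the left side. S4 carries a methyl group and O1, and it is bonded to the methylene carbon C7. C7 is joined to C9, and C9 is joined by a double bond to C2, which bears the ring with the trifluoromethyl group. So the sulfur sits at one end of a three-carbon chain, and its oxygen has to reach the other end of that chain, C2.

Now the right side. What has become of the chain? O1 stands between S4 and C2, and the chain ends in a methylene group at C7. C9-C7 rises to a double bond, C2-C9 drops to a single bond, and S4-O1 drops to a single bond. The methyl group stays on S4, and the ring stays on C2. As drawn, S4 is a stereocentre on the left, and C2 is one on the right.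

The step drawn here, read from left to right, is a [2,3]-sigmatropic rearrangement of an allylic sulfoxide or selenoxide (the Mislow-Evans type). At the saddle point the reacting atoms O1, C2, C9, C7 and S4 form a ring of five atoms. That saddle point and the minima on both sides were optimised at B3LYP-D3(BJ)/def2-SVP, and every other level you meet from now on is a single point on those geometries.

So what do you want to know? How high is the barrier, and how far does that number differ from level to level? One convention for the energies: the level here is B3LYP-D3(BJ)/def2-SVP in the gas phase and the kind of energy electronic energy, save where another is named; a barrier is measured from the reactant at its lowest located minimum.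

Take the shifts in turn, and begin with the dispersion term. At B3LYP-D3(BJ)/def2-SVP, in electronic energy, the D3(BJ) dispersion term lowers the barrier, counted from the reactant at its lowest located minimum, by 1.2 kcal/mol. What does a change of basis set alone do? With B3LYP-D3(BJ)/def2-SVP as the reference, B3LYP-D3(BJ)/def2-TZVP//B3LYP-D3(BJ)/def2-SVP gives a barrier, counted from the reactant at its lowest located minimum, that is 6.7 kcal/mol higher, in electronic energy in the gas phase. And a change of functional on the same basis set? With B3LYP-D3(BJ)/def2-SVP as the reference, PBE0-D3(BJ)/def2-SVP//B3LYP-D3(BJ)/def2-SVP gives a barrier, counted from the reactant at its lowest located minimum, that is 4.0 kcal/mol higher, in electronic energy in the gas phase. The last level differs in both functional and basis set: with B3LYP-D3(BJ)/def2-SVP as the reference, ωB97X-D/6-311+G(d,p)//B3LYP-D3(BJ)/def2-SVP gives a barrier, counted from the reactant at its lowest located minimum, that is 8.2 kcal/mol higher, in electronic energy in the gas phase.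

Now the barriers themselves, in the same order. Your reference is a 12.3 kcal/mol barrier at B3LYP-D3(BJ)/def2-SVP in the gas phase, in electronic energy, above the reactant at its lowest located minimum. With the dispersion term left out, the calculation has a 13.5 kcal/mol barrier at B3LYP/def2-SVP//B3LYP-D3(BJ)/def2-SVP in the gas phase, in electronic energy, above the reactant at its lowest located minimum. The change of basis set goes with a 19.0 kcal/mol barrier at B3LYP-D3(BJ)/def2-TZVP//B3LYP-D3(BJ)/def2-SVP in the gas phase, in electronic energy, above the reactant at its lowest located minimum. Next in line stands a 16.3 kcal/mol barrier at PBE0-D3(BJ)/def2-SVP//B3LYP-D3(BJ)/def2-SVP in the gas phase, in electronic energy, above the reactant at its lowest located minimum. The last of the levels carries a 20.5 kcal/mol barrier at ωB97X-D/6-311+G(d,p)//B3LYP-D3(BJ)/def2-SVP in the gas phase, in electronic energy, above the reactant at its lowest located minimum.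

And the two ends of the step, where do they lie? Keep the same order of levels. The reference is a reaction energy of -5.3 kcal/mol at B3LYP-D3(BJ)/def2-SVP in the gas phase, in electronic energy, between the reactant and the product, each at its lowest located minimum. With the dispersion term left out, you have a reaction energy of -5.7 kcal/mol at B3LYP/def2-SVP//B3LYP-D3(BJ)/def2-SVP in the gas phase, in electronic energy, between the reactant and the product, each at its lowest located minimum. The change of basis set goes with a reaction energy of 7.4 kcal/mol at B3LYP-D3(BJ)/def2-TZVP//B3LYP-D3(BJ)/def2-SVP in the gas phase, in electronic energy, between the reactant and the product, each at its lowest located minimum. Next stands a reaction energy of -4.0 kcal/mol at PBE0-D3(BJ)/def2-SVP//B3LYP-D3(BJ)/def2-SVP in the gas phase, in electronic energy, between the reactant and the product, each at its lowest located minimum. The last of the levels carries a reaction energy of -3.7 kcal/mol at ωB97X-D/6-311+G(d,p)//B3LYP-D3(BJ)/def2-SVP in the gas phase, in electronic energy, between the reactant and the product, each at its lowest located minimum. Outside that comparison, ωB97M-V/def2-TZVP, which benchmarks usually find more accurate, gives this step a barrier of 25.3 kcal/mol and a reaction energy of +3.0 kcal/mol on the same geometries. In electronic energy the step is therefore uphill, not downhill.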